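Bonds to make and break, by atom label, in `CO[C:3](=[CH2:4])[C:9](OC)=[CH2:7].CC[CH:6]=[S:1]>>CC[C@H:6]1[CH2:4][C:3](OC)=[C:9](OC)[CH2:7][S:1]1`. The step drawn here, read from left to right, is a hetero-Diels-Alder reaction of a diene with a thiocarbonyl compound. The diene `CO[C:3](=[CH2:4])[C:9](OC)=[CH2:7]` is a chain of four carbons, C4, C3, C9 and C7, with a double bond at each end and a single bond between C3 and C9. C4 and C7 are methylene ends, and C3 and C9 each carry a methoxy group through its oxygen. Its partner `CC[CH:6]=[S:1]` is a thioaldehyde: C6 is double-bonded to S1 and carries an ethyl group and one hydrogen. Two bonds are new on the product side: C4-C6 forms between a methylene end and the thiocarbonyl carbon, and C7-S1 forms between the other methylene end and the sulfur. Among the drawn double bonds, C6-S1 drops to a single bond, C4-C3 drops to a single bond and C9-C7 drops to a single bond, while C3-C9 rises to a double bond. The product `CC[C@H:6]1[CH2:4][C:3](OC)=[C:9](OC)[CH2:7][S:1]1` is one molecule with a six-membered ring containing one sulfur atom. Its only carbon-carbon double bond joins the two methoxy-bearing carbons. C6 is a stereocentre, drawn as one configuration, bonded to S1, C4, the ethyl group and hydrogen. The comparison is of electronic energies in the gas phase; by reaction energy is meant the difference between the separate, relaxed molecules of the two sides; the geometries come from B3LYP-D3(BJ)/def2-SVP and stay the same at both levels. From B3LYP/def2-SVP to B3LYP-D3(BJ)/def2-SVP this step's reaction energy goes from -22.8 kcal/mol to -32.0 kcal/mol; the shift is -9.2 kcal/mol. For this class (160 counted steps), the median shift is -11.5 kcal/mol and eight of ten fall between -14.2 kcal/mol and -7.9 kcal/mol; this step, not one of those counted, lies inside that span. For a further step of this class, the class's rule gives that step's reaction energy at B3LYP-D3(BJ)/def2-SVP as the one at B3LYP/def2-SVP less 11.5 kcal/mol, give or take 3.6 kcal/mol (how far that span reaches from its median); that margin is on the change of level alone. For this step the rule yields -22.8 kcal/mol less 11.5 kcal/mol, that is -34.3 kcal/mol, where B3LYP-D3(BJ)/def2-SVP gives -32.0 kcal/mol; the two values lie 2.3 kcal/mol apart, inside the margin; without the median shift the two values lie 9.2 kcal/mol apart.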